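Look first at what sits on the reacting atoms, and take the chloro member as your drawing: `O=[C:4]=[C:5](Cl)Cl.Cl[C:1]#[CH:7]>>O=[C:4]1[C:5](Cl)(Cl)[CH:7]=[C:1]1Cl`. C5 carries two chlorines, C4 carries the oxygen, C7 carries a hydrogen, and C1 carries the group that varies. The partner `O=C=C(Cl)Cl` serves in all eight members.

Which bonds change? Two bonds form in every member, C5-C7 and C4-C1, and they close a ring. C5-C4 drops to a single bond, and the triple bond C1-C7 ends up as a double bond. Now count the ring in the drawn product `O=C1C(Cl)=CC1(Cl)Cl`: you find four carbons.

So what differs from member to member? Just the group on C1, the alkyne carbon that bonds to C4. Its neighbour C7 keeps its hydrogen throughout. You can sort the eight by the atom bonded directly to C1. In the chloro member, `C#CCl`, that atom is chlorine. In the other seven it is carbon. In the isopropyl member, `C#CC(C)C`, this carbon bears two methyl groups, and in the tert-butyl member, `C#CC(C)(C)C`, it bears three. In the methoxymethyl member, `C#CCOC`, and the cyanomethyl member, `C#CCC#N`, it is a methylene carbon, with an oxygen on the first and a cyano group on the second. In the 1,3-dioxolan-2-yl member, `C#CC1OCCO1`, it bears two ring oxygens. In the trifluoromethyl member, `C#CC(F)(F)F`, it bears three fluorines. In the 3-furyl member, `C#Cc1ccoc1`, it belongs to a five-membered ring.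

How high is the climb in each case? Unless something else is named, an energy here is an electronic energy at ωB97M-V/def2-TZVP on geometries from B3LYP-D3(BJ)/def2-SVP in the gas phase and a barrier is counted from the complex of the two partners. Computed, the eight members stand in rising order of the barrier in electronic energy above the complex of the two partners at ωB97M-V/def2-TZVP//B3LYP-D3(BJ)/def2-SVP in the gas phase: the isopropyl member, 21.1 kcal/mol, and the tert-butyl member, 21.3 kcal/mol, about the same; the methoxymethyl member, 22.4 kcal/mol, and the 1,3-dioxolan-2-yl member, 23.0 kcal/mol, about the same; the cyanomethyl member, 24.3 kcal/mol, and the 3-furyl member, 24.7 kcal/mol, about the same; the chloro member, 26.1 kcal/mol, and the trifluoromethyl member, 26.1 kcal/mol, about the same. The spread comes to a range of 5.0 kcal/mol between the lowest and the highest value of the barrier in electronic energy above the complex of the two partners at ωB97M-V/def2-TZVP//B3LYP-D3(BJ)/def2-SVP in the gas phase in the series.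

What does the saddle point look like? By bond order is meant the Wiberg bond order in the IAO basis, by charge the IAO charge, at B3LYP-D3(BJ)/def2-SVP. The transition state is early in all eight members. Which of the two new bonds has come further? C4-C1 is further along than C5-C7 at the transition state of the isopropyl member, and at the transition state of the 3-furyl member, C5-C7 is less advanced than C4-C1.

Now take the two distances one at a time, starting with the one at C7. The optimised structures stand in rising order of the length of C5-C7 at the transition state: the 3-furyl member, 2.73 Å, and the isopropyl member, 2.75 Å, and the tert-butyl member, 2.75 Å, about the same; the methoxymethyl member, 2.81 Å, and the cyanomethyl member, 2.82 Å, and the chloro member, 2.84 Å, about the same; the 1,3-dioxolan-2-yl member, 2.92 Å, and the trifluoromethyl member, 2.93 Å, about the same. Does the barrier go along with the C5-C7 distance?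

Among the eight members, in fourteen of the eighteen pairs that differ in both, the lower barrier in electronic energy above the complex of the two partners at ωB97M-V/def2-TZVP//B3LYP-D3(BJ)/def2-SVP in the gas phase goes with the shorter C5-C7 distance at the transition state, in the other four with the longer; in six further pairs the barrier differs though that distance does not.

The other bond, at C1, comes next. For the two members with a branched group you find C4-C1 at 1.70 Å at the transition state of the isopropyl member and C4-C1 at 1.70 Å at the transition state of the tert-butyl member. The two methylene members have C4-C1 at 1.74 Å at the transition state of the methoxymethyl member and C4-C1 at 1.78 Å at the transition state of the cyanomethyl member. Then come C4-C1 at 1.78 Å at the transition state of the 1,3-dioxolan-2-yl member, C4-C1 at 1.83 Å at the transition state of the trifluoromethyl member and C4-C1 at 1.73 Å at the transition state of the 3-furyl member. The member with chlorine on C1 has C4-C1 at 1.83 Å at the transition state of the chloro member. Does the barrier go along with the C4-C1 distance?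

Among the eight members, in nineteen of the twenty pairs that differ in both, the lower barrier in electronic energy above the complex of the two partners at ωB97M-V/def2-TZVP//B3LYP-D3(BJ)/def2-SVP in the gas phase goes with the shorter C4-C1 distance at the transition state, in the other one with the longer; in four further pairs the barrier differs though that distance does not.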